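Which carbon of the alkyne ends up bonded to the methylene carbon of its partner?

I write out the two molecules and read them. One is `c1ccc([C:8]#[N+:9][CH2-:6])cc1`. A phenyl group sits on C8, C8 is triply bonded to N9, and N9 carries the methylene carbon C6. N9 has a formal positive charge and C6 a formal negative one. The other molecule is `CC(C)[C:4]#[CH:1]`. An isopropyl group sits on C4, C4 is triply bonded to C1, and C1 carries a hydrogen.

So two ends meet two ends. Either way the product holds a ring of five atoms. The only choice is the orientation, and there are exactly two of those. I draw both branches and name them now.

One branch is `c1ccc([C:8]#[N+:9][CH2-:6])cc1.CC(C)[C:4]#[CH:1]>>CC(C)[C:4]1=[CH:1][C:8](c2ccccc2)=[N:9][CH2:6]1`. Here C8-C1 forms and C6-C4 forms. C4 bears the isopropyl group and C6 bears only hydrogens, so I call this the substituted carbon at unsubstituted carbon path. Its product is `CC(C)C1=CC(c2ccccc2)=NC1`.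

The other branch is `c1ccc([C:8]#[N+:9][CH2-:6])cc1.CC(C)[C:4]#[CH:1]>>CC(C)[C:4]1=[CH:1][CH2:6][N:9]=[C:8]1c1ccccc1`. Here C8-C4 forms and C6-C1 forms. C4 now meets C8, the carbon with the phenyl group, so I call this the substituted carbon at substituted carbon path. Its product is `CC(C)C1=CCN=C1c1ccccc1`.

The fork is clear. Three things are open. How high is each barrier? At each transition state, which of the two new bonds has come further? And what sets the two transition states apart?

I start with the bonds, one path at a time. The bond orders are of Wiberg's kind, in the IAO basis and the charges are IAO charges, at B3LYP-D3(BJ)/def2-SVP. I take the substituted carbon at unsubstituted carbon path and look at both new bonds. C8-C1 stands at 18% of its change in bond order at the transition state of the substituted carbon at unsubstituted carbon path, and C6-C4 stands at 20% of its change in bond order. Now I turn to the substituted carbon at substituted carbon path and ask the same thing. C8-C4 stands at 19% of its change in bond order at the transition state of the substituted carbon at substituted carbon path, and C6-C1 stands at 21% of its change in bond order.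

Next come the heights. Both branches leave from the same two molecules, so I can put them on one scale. Energies are given in electronic energy at ωB97M-V/def2-TZVP//B3LYP-D3(BJ)/def2-SVP in the gas phase and a barrier is counted from the separated molecules, unless something else is named. I set the two barriers next to each other: from the substituted carbon at substituted carbon path to the substituted carbon at unsubstituted carbon path the barrier in electronic energy above the separated molecules at ωB97M-V/def2-TZVP//B3LYP-D3(BJ)/def2-SVP in the gas phase goes up by 1.4 kcal/mol, from 8.5 kcal/mol to 9.9 kcal/mol.

Which branch comes out in front? The substituted carbon at substituted carbon path is favoured over the substituted carbon at unsubstituted carbon path, of the paths computed.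

That gives me the verdict, and I move on to the third question. What separates the two transition states? I begin with their place on the path. The transition state is early in both paths.

Now the balance between the new bonds on each path. Does one bond run ahead of its partner anywhere? At the transition state of the substituted carbon at unsubstituted carbon path, C6-C4 and C8-C1 are about equally far along. The other path gets the same question. C6-C1 and C8-C4 are about equally far along at the transition state of the substituted carbon at substituted carbon path.

I turn to the charges on the two carbons of the phenyl-bearing partner, one atom at a time. C8 comes up here. The charge on C8 at the transition state of the substituted carbon at substituted carbon path, 0.01 e, and that at the transition state of the substituted carbon at unsubstituted carbon path, 0.03 e, are about the same. Then I look at the methylene carbon C6. The charge on C6 at the transition state of the substituted carbon at substituted carbon path, -0.22 e, is more positive than that at the transition state of the substituted carbon at unsubstituted carbon path, -0.25 e.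

I leave the transition states now and go to the far end of each branch. How do the two ring products compare? The reaction energy in electronic energy between the separate, relaxed molecules of the two sides at ωB97M-V/def2-TZVP//B3LYP-D3(BJ)/def2-SVP in the gas phase on the substituted carbon at substituted carbon path, -94.0 kcal/mol, is higher than that on the substituted carbon at unsubstituted carbon path, -96.2 kcal/mol.

One check remains. I want the two barriers once more, from the method that produced the geometries. The barrier in electronic energy above the separated molecules at B3LYP-D3(BJ)/def2-SVP in the gas phase on the substituted carbon at substituted carbon path, 5.8 kcal/mol, is lower than that on the substituted carbon at unsubstituted carbon path, 7.0 kcal/mol.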